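`[H]/[N:8]=[CH:3]/[CH:1]=[N:2]\[C:5](C)(N)[C:9](=O)O>>C/[C:5](N)=[N:2]\[CH:1]1[NH:8][CH:3]1[C:9](=O)O`

On the way to the transition state, is it the carbon of the carboxylic acid group whose charge changes most among the reacting atoms?

As drawn, the reactant is an open chain: a terminal imine joined to a second imine, whose nitrogen bears a quaternary carbon with a methyl group, an amino group and a carboxylic acid group. The product holds a three-membered aziridine ring with an amidine attached. C9-C3 and C1-N8 form; C5-C9 breaks.

Reactant end of the path, transition state, product end: in that order, the labelled atoms' IAO charges, at B3LYP-D3(BJ)/def2-SVP, in e: C9 0.50, 0.35, 0.52; C5 0.20, 0.29, 0.29; N2 -0.23, -0.25, -0.39; C1 0.01, 0.08, 0.09; N8 -0.40, -0.53, -0.43; C3 0.03, -0.03, -0.10.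

C9 is the carbon of the carboxylic acid group, and N8 is the nitrogen of the terminal imine, which carries a hydrogen; on the way to the transition state C9 and N8 have become more negative by 0.15 e and 0.13 e: the two largest such shifts among the labelled atoms.

Again reactant end, transition state, product end of the path: the Wiberg orders (IAO basis, at B3LYP-D3(BJ)/def2-SVP) of the bonds that change: C9-C3 0.00, 0.48, 0.98; C1-N8 0.02, 0.08, 0.95; C5-C9 0.89, 0.25, 0.00; C5-N2 1.00, 1.18, 1.69; C1-N2 1.91, 1.84, 1.09; C3-N8 1.94, 1.50, 0.96.

C5-C9 ties the acid group to the quaternary carbon, while C1-N8 is the bond that closes the aziridine ring; at the transition state C5-C9, which breaks, has gone through 72% of its change in bond order, the most among the bonds that form or break, and C1-N8, which forms, through 7%, the least.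

Over the bonds that form or break (C9-C3, C1-N8 and C5-C9), and not over those that only change their order, the synchronicity at the transition state comes to 0.58; at 1 all of them would have gone through the same share of their change in bond order.

Added up over the changing bonds that end at one atom, the Wiberg orders at the reactant end of the path, at the transition state and at the product end come to: C9 (C9-C3 and C5-C9): 0.89, 0.73, 0.98, lowest at the transition state; N8 (C1-N8 and C3-N8): 1.96, 1.58, 1.91, lowest at the transition state.

For the passage of the acid group from C5 to C3 through a ring of six reacting atoms, the calculation gives a barrier in electronic energy above the minimum at the reactant end of the path at ωB97M-V/def2-TZVP//B3LYP-D3(BJ)/def2-SVP in the gas phase that comes to 53.1 kcal/mol.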